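What can be read off the drawings before anything is computed? The diene is `[CH2:4]=[CH:1][C:3](=[CH2:9])Cl` in the chloro member and `[CH2:4]=[CH:1][C:3](=[CH2:9])F` in the fluoro member, and the partner in both is `O=C1[CH:2]=[CH:5]C(=O)C(Br)=C1`. The halogen stands on C3, which forms no new bond to the quinone. C3 is joined to C9, and C9 is one end of the new bond C9-C2. The other new bond, C4-C5, closes at the opposite end of the diene. On the quinone, C5 and C2 carry only hydrogen, and the bromine sits on the other carbon-carbon double bond of the ring. The one change, then, is chlorine against fluorine on an atom next to a reacting carbon.

What should that change do to the barrier? The forecaster reasoned that either halogen should pull density out through the sigma bonds and push some back from its lone pairs. It reasoned that fluorine should pull harder and give back less, leaving a less nucleophilic diene, but it was mistaken about the giving back, since fluorine is a better lone-pair donor than chlorine. The forecaster expected chlorine to leave the diene the better partner for the quinone. The forecaster concluded that the chloro member would have the lower barrier and guessed a figure for the gap.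

What follows is electronic energy at ωB97M-V/def2-TZVP on geometries from B3LYP-D3(BJ)/def2-SVP in the gas phase wherever nothing else is named, with each barrier counted from the separated molecules. On the order of the two members, the blind forecast that the chloro member would have the lower barrier holds: the barrier in electronic energy above the separated molecules at ωB97M-V/def2-TZVP//B3LYP-D3(BJ)/def2-SVP in the gas phase for the chloro member, 13.0 kcal/mol, is lower than that for the fluoro member, 14.2 kcal/mol. The blind forecast of 1.5 kcal/mol for the gap by which the chloro member would lie below the other, both barriers taken in electronic energy above the separated molecules at ωB97M-V/def2-TZVP//B3LYP-D3(BJ)/def2-SVP in the gas phase, came out 0.3 kcal/mol too large, which counts as a hit. Read from the chloro member to the fluoro member, the barrier in electronic energy above the separated molecules at ωB97M-V/def2-TZVP//B3LYP-D3(BJ)/def2-SVP in the gas phase of the fluoro member lies 1.2 kcal/mol above that of the chloro member.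

A pair of barriers says nothing yet about the structures behind them, so what do the transition states look like? In each member the reacting atoms form a ring of six atoms, endo. The bond to ask about is C9-C2, beside the carbon that bears the halogen, and with it C4-C5. C4-C5 at the transition state of the chloro member, 2.28 Å, is longer than C9-C2, 2.21 Å, and C9-C2 at the transition state of the fluoro member, 2.20 Å, is shorter than C4-C5, 2.27 Å.

Distances alone leave open how much bonding has developed, and how evenly. Bond orders are Wiberg bond orders in the IAO basis, at B3LYP-D3(BJ)/def2-SVP. The two members are about the same in the C4-C5 distance, the C9-C2 distance, the mean share of their change in bond order that the two forming bonds have made and the synchronicity, all at the transition state. And where on the path does the saddle point sit? The transition state is early in both members.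

What of the end of the step, the two products? The reaction energy in electronic energy between the separate, relaxed molecules of the two sides at ωB97M-V/def2-TZVP//B3LYP-D3(BJ)/def2-SVP in the gas phase for the chloro member, -45.9 kcal/mol, and that for the fluoro member, -45.1 kcal/mol, are about the same.

One check remains for a doubter: the same two barriers at the level that supplied the geometries. The barrier in electronic energy above the separated molecules at B3LYP-D3(BJ)/def2-SVP in the gas phase for the fluoro member, 7.4 kcal/mol, is higher than that for the chloro member, 5.8 kcal/mol.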